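`Fc1ccccc1[C:8]#[N+:7][O-:4].C1CC1[C:9]#[CH:3]`

C8-C3 and O4-C9 are the two bonds that have to form in `Fc1ccccc1[C:8]#[N+:7][O-:4].C1CC1[C:9]#[CH:3]>>Fc1ccccc1-[c:8]1[n:7][o:4][c:9](C2CC2)[cH:3]1`. No bond is drawn as breaking, a claim worth checking atom by atom. Start with `Fc1ccccc1[C:8]#[N+:7][O-:4]`: C8 carries the fluorinated benzene ring and a triple bond to N7, N7 carries the formal plus charge and a bond to O4, and O4 carries the formal minus charge. The fluorine stands on the ring carbon next to the one that carries C8. Then `C1CC1[C:9]#[CH:3]`: C9 carries the cyclopropyl ring and a triple bond to C3, and C3 is the terminal carbon with its one hydrogen. Now `Fc1ccccc1-[c:8]1[n:7][o:4][c:9](C2CC2)[cH:3]1`: C8, N7, O4, C9 and C3 stand in a ring of five atoms, C8 still carries the fluorinated benzene ring, C9 still carries the cyclopropyl ring, and C3 keeps its hydrogen. So C3 meets C8 and C9 meets O4. C8-N7, N7-O4 and C3-C9 link the same atoms on both sides of the arrow. No atom leaves, and none comes in from outside the two reactants: the right side holds every atom of the left.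

The step drawn here, read from left to right, is a 1,3-dipolar cycloaddition of a nitrile oxide to an alkyne.

Before any number counts, its terms have to be plain: the setting, unless another is named: electronic energy, B3LYP-D3(BJ)/def2-SVP, the gas phase, with a barrier measured from the complex of the two partners. The bond orders are of Wiberg's kind, in the IAO basis.

Where on the path does the transition state lie? The transition state lies at 22% of the stretch of the path in which the bonds change. What do C8-C3 and O4-C9 look like at that place? The point at 22% of the stretch of the path in which the bonds change has an electronic energy at B3LYP-D3(BJ)/def2-SVP in the gas phase of 16.8 kcal/mol above the complex of the two partners, with 2.20 Å for C8-C3 (bond order 0.27), 2.42 Å for O4-C9 (0.17). How far have the changing bonds come there? Judged by how far the bond changes have come at the transition state, 19% on average (under 40% early, over 60% late), the transition state is early; the per cent of the stretch says where it lies on the way, which is another measure. How high is this point? The calculation arrives at a barrier that comes to 16.8 kcal/mol above the complex of the two partners, in electronic energy at B3LYP-D3(BJ)/def2-SVP in the gas phase. Beside it stands a barrier that comes to 19.2 kcal/mol above the complex of the two partners, in electronic energy at ωB97M-V/def2-TZVP//B3LYP-D3(BJ)/def2-SVP in the gas phase.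

Do C8-C3 and O4-C9 change together, or one after the other? Along the path C8-C3 changes before O4-C9. Along the path the bonds change in one stage. At which point of the stretch does each of these two bonds reach the middle of its change? C8-C3 has made half of its change by 40% of the stretch of the path in which the bonds change, and O4-C9 has made half of its change by 59% of that stretch.

And on the other side of the transition state, what have C8-C3 and O4-C9 become? The point at 74% of the stretch of the path in which the bonds change has an electronic energy at B3LYP-D3(BJ)/def2-SVP in the gas phase of 28.2 kcal/mol below the complex of the two partners, with 1.54 Å for C8-C3 (bond order 1.06), 1.85 Å for O4-C9 (0.74). The point at 74% of that stretch is not the path's end: its energy stands 45.0 kcal/mol above the minimum at the product end of the path. The calculation gives a reaction energy of -73.2 kcal/mol between the minima at the two ends of the path, in electronic energy at B3LYP-D3(BJ)/def2-SVP in the gas phase.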